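`C[C:1](=O)[N:5](C)N[C:4](=O)[OH:6]`

Let us start with the bonds. N5-C4 forms and C1-O6 forms, while C4-O6 breaks and N5-C1 breaks. We draw the reactant `C[C:1](=O)[N:5](C)N[C:4](=O)[OH:6]` and read it from the left. C1 is the carbonyl carbon of the acetyl group, and it is bonded to N5, which also carries a methyl group. N5 is bonded to the second nitrogen, and that nitrogen is bonded to C4, the carbon of the carboxyl group, whose hydroxyl oxygen is O6.

What comes out? The acetyl carbon C1 takes the hydroxyl group with O6 and leaves as `CC(=O)O`. N5 closes onto C4, so the other product, `CN1NC1=O`, is a ring of three atoms: two nitrogens and a carbonyl carbon.

At the saddle point the reacting atoms C1, N5, C4 and O6 form a ring of four atoms. We have two partners swapped in the same step across that ring.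

Now the questions on the board. How high is the climb to this saddle point? And how far does the number differ when other levels are applied as single points to the saddle point and its two neighbouring minima?

We fix the convention before any energy: the level is B3LYP-D3(BJ)/def2-SVP in the gas phase and the energies are given in electronic energy, unless something else is named; a barrier is counted from the minimum at the reactant end of the path.

For the climb, the optimised structures give a barrier in electronic energy above the minimum at the reactant end of the path at B3LYP-D3(BJ)/def2-SVP in the gas phase that comes to 88.9 kcal/mol. The two ends of the path are separated by a reaction energy of 51.5 kcal/mol in electronic energy between the minima at the two ends of the path at B3LYP-D3(BJ)/def2-SVP in the gas phase.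

Next we move on to the second name on our list. The single points yield a barrier in electronic energy above the minimum at the reactant end of the path at B3LYP/def2-SVP//B3LYP-D3(BJ)/def2-SVP in the gas phase that comes to 89.8 kcal/mol, along with a reaction energy of 50.0 kcal/mol in electronic energy between the minima at the two ends of the path at B3LYP/def2-SVP//B3LYP-D3(BJ)/def2-SVP in the gas phase. Against the geometry's own level, going from B3LYP-D3(BJ)/def2-SVP to B3LYP/def2-SVP//B3LYP-D3(BJ)/def2-SVP, in electronic energy in the gas phase, moves the barrier, counted from the minimum at the reactant end of the path, by 0.9 kcal/mol, which counts as about the same.

Then we turn to the remaining level on our list. Here we find a barrier in electronic energy above the minimum at the reactant end of the path at ωB97M-V/def2-TZVP//B3LYP-D3(BJ)/def2-SVP in the gas phase that comes to 87.7 kcal/mol. For the two ends it returns a reaction energy of 48.0 kcal/mol in electronic energy between the minima at the two ends of the path at ωB97M-V/def2-TZVP//B3LYP-D3(BJ)/def2-SVP in the gas phase. As for the shift, going from B3LYP-D3(BJ)/def2-SVP to ωB97M-V/def2-TZVP//B3LYP-D3(BJ)/def2-SVP, in electronic energy in the gas phase, lowers the barrier, counted from the minimum at the reactant end of the path, by 1.2 kcal/mol.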